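`C[C:9]([CH:6]=[CH2:4])=[CH2:2].C[C:7](c1ccccc1)=[S:1]>>C[C:9]1=[CH:6][CH2:4][S:1][C@@:7](C)(c2ccccc2)[CH2:2]1`

`N#C[C:9]([CH:6]=[CH2:4])=[CH2:2].C[C:7](c1ccccc1)=[S:1]>>C[C@:7]1(c2ccccc2)[CH2:2][C:9](C#N)=[CH:6][CH2:4][S:1]1`

The two reactions shown share their class: either one, taken from left to right as drawn, is a hetero-Diels-Alder reaction of a diene with a thiocarbonyl compound.

Both reactions start from one and the same thiocarbonyl compound, in which C7 carries a methyl group and a phenyl ring and is double-bonded to S1, and both engage the four-carbon chain C2, C9, C6, C4 of a diene. On the left-hand side of each reaction stand these two separate molecules. On the right-hand side of each stands a single molecule, built on a six-membered ring of C9, C6, C4, S1, C7 and C2. That ring contains two bonds absent from the left-hand side: C2-C7 and C4-S1. The double bonds C2-C9, C6-C4 and C7-S1 of the left-hand side are gone: each drops to a single bond, while C9-C6 rises to a double bond. All of this is common to the two drawings. The one group that is changed is the substituent on C9, a methyl group in the methyl member and a cyano group in the cyano member. It is bound to C9 on both sides of the reaction, and therefore sits on an atom whose bonds to C2 and C6 both change. C2, one end of the new bond C2-C7, is the direct neighbour of C9, and C4, one end of the new bond C4-S1, is separated from C9 by C6.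

Both reaction energies are defined alike: the difference between the separate, relaxed molecules of the two sides, with the left-hand side subtracted; lower means further towards the negative; at 1.0 kcal/mol or less apart, two reaction energies are too close to call; the four numbers rest on the structures optimised in the gas phase; the reaction energies compared are electronic ones, from the single level B3LYP-D3(BJ)/def2-SVP.

For the reaction energy in the gas phase the calculation returns -35.3 kcal/mol for the methyl member and -37.0 kcal/mol for the cyano member; the cyano member's reaction energy is the lower of the two, by 1.7 kcal/mol.

In a conductor-like polarizable continuum model of toluene, -34.6 kcal/mol is computed as the reaction energy of the methyl member, -36.5 kcal/mol as that of the cyano member: a difference of 1.9 kcal/mol, and the cyano member lies lower.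

Run the cyano member's reaction forwards and the methyl member's backwards, on paper: the energy of that exchange is the cyano member's reaction energy less the methyl member's.

Putting the conductor-like model of toluene in place of the gas phase shifts the methyl member's reaction energy by +0.7 kcal/mol and the cyano member's by +0.5 kcal/mol: the difference goes from -1.7 kcal/mol to -1.9 kcal/mol, a change of 0.2 kcal/mol.

From 54 reactions of this class 32 pairs were formed and counted: signs aside, the median is 0.8 kcal/mol for a reaction energy's shift and 0.1 kcal/mol for a difference's change, and 0.3 kcal/mol bounds the change in eight pairs out of ten; a lower member is named in the gas phase in 26 pairs; in the conductor-like model of toluene that member stays lower in 26, gives way in none, and the call is too close in none; this pair is one of the pairs counted for the class.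

Given a further pair from this class, the difference in the gas phase is kept as the estimate in the conductor-like model of toluene, with 0.3 kcal/mol either way covering eight cases out of ten; the lower member stays the lower in 26 of 26 pairs that can be ranked; for a single reaction energy the median shift is 0.8 kcal/mol: at least twice a difference's 0.1 kcal/mol; the counts compare one setting with the other and give no verdict on the continuum model.

In this pair the difference changes by 0.2 kcal/mol, within the rule's 0.3 kcal/mol; in the gas phase as in the conductor-like model of toluene, the lower reaction energy belongs to the cyano member.

How often such an estimate holds was counted on some computed cases of the class; for further cases it may hold less often.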